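`CC(C)(C)[C:6]1=[CH:2][CH:9]=[CH:3][C@@:7]1(C)[CH:8]=O`

How high is the barrier for this step, and which number do I quote as the barrier?

Start with the groups on the five-membered ring. C7 carries a methyl group and a formyl group, whose carbon is C8. Its neighbour C6 carries a tert-butyl group, and its other neighbour C3 carries a hydrogen. The step as drawn is `CC(C)(C)[C:6]1=[CH:2][CH:9]=[CH:3][C@@:7]1(C)[CH:8]=O>>CC(C)(C)[C:6]1=[C:7](C)[C@H:3]([CH:8]=O)[CH:9]=[CH:2]1`.

The step drawn here, read from left to right, is a [1,5]-sigmatropic shift of an acyl group around a cyclopentadiene ring.

On the drawing, C8-C3 forms and C8-C7 breaks. C7-C6 rises to a double bond, as does C9-C2, while C3-C9 and C2-C6 each drop to a single bond.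

Here is what a forecaster reasoned from those structures alone. The forecaster reasoned that the carbonyl carbon C8 could use its low-lying vacant orbital on the way across. It expected a barrier beneath that of a simple hydrogen or methyl shift on the same ring. It also expected the tert-butyl group near C7 to push that barrier back up somewhat. For the end of the path, the forecaster expected a new tetrasubstituted double bond between C6 and C7 to help. It thought that moving the formyl group away from C7 should help as well. The product should therefore lie below the reactant.

Your second question has a plain answer: one saddle point carries several correct barriers, and each names its kind of energy. The level is ωB97M-V/def2-TZVP//B3LYP-D3(BJ)/def2-SVP in the gas phase, the energies are given in electronic energy and a barrier is counted from the reactant at its lowest located minimum, unless something else is named.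

The calculation places the saddle point at a barrier of 15.2 kcal/mol in electronic energy above the reactant at its lowest located minimum at ωB97M-V/def2-TZVP//B3LYP-D3(BJ)/def2-SVP in the gas phase. The blind forecast of 23.0 kcal/mol for the barrier in electronic energy above the reactant at its lowest located minimum at ωB97M-V/def2-TZVP//B3LYP-D3(BJ)/def2-SVP in the gas phase lies 7.8 kcal/mol over the calculated value.

Take the other kinds of energy one at a time, each for the same saddle point. Next comes a barrier of 14.1 kcal/mol in electronic energy with zero-point energy above the reactant at its lowest located minimum at ωB97M-V/def2-TZVP//B3LYP-D3(BJ)/def2-SVP in the gas phase. Enthalpy brings a barrier of 13.9 kcal/mol in enthalpy above the reactant at its lowest located minimum at ωB97M-V/def2-TZVP//B3LYP-D3(BJ)/def2-SVP in the gas phase. Free energy brings a barrier of 14.5 kcal/mol in free energy (harmonic, 1 atm) above the reactant at its lowest located minimum at ωB97M-V/def2-TZVP//B3LYP-D3(BJ)/def2-SVP in the gas phase.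

The treatment of low modes after Grimme gives each vibration an entropy between that of a harmonic oscillator and that of a free rotor, closer to the rotor the softer the vibration, and it leaves zero-point energy and enthalpy harmonic. That treatment yields a barrier of 14.4 kcal/mol in free energy (low modes after Grimme, 1 atm) above the reactant at its lowest located minimum at ωB97M-V/def2-TZVP//B3LYP-D3(BJ)/def2-SVP in the gas phase.

The standard state is the last thing to vary, for both kinds of free energy. One version gives a barrier of 14.5 kcal/mol in free energy (harmonic, 1 M) above the reactant at its lowest located minimum at ωB97M-V/def2-TZVP//B3LYP-D3(BJ)/def2-SVP in the gas phase. The other gives a barrier of 14.4 kcal/mol in free energy (low modes after Grimme, 1 M) above the reactant at its lowest located minimum at ωB97M-V/def2-TZVP//B3LYP-D3(BJ)/def2-SVP in the gas phase.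

Now to where the step leads.

The path ends with a reaction energy that comes to 1.1 kcal/mol in electronic energy between the minima at the two ends of the path at ωB97M-V/def2-TZVP//B3LYP-D3(BJ)/def2-SVP in the gas phase.

The two species show a reaction energy that comes to 1.1 kcal/mol in electronic energy between the reactant and the product, each at its lowest located minimum at ωB97M-V/def2-TZVP//B3LYP-D3(BJ)/def2-SVP in the gas phase.

The same path shows a reaction energy that comes to 0.9 kcal/mol in electronic energy between the minima at the two ends of the path at B3LYP-D3(BJ)/def2-SVP in the gas phase.

The blind forecast of -4.0 kcal/mol for the reaction energy in electronic energy between the reactant and the product, each at its lowest located minimum at ωB97M-V/def2-TZVP//B3LYP-D3(BJ)/def2-SVP in the gas phase lies 5.1 kcal/mol under the calculated value.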